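The forecaster thought at once of a double hydrogen hand-over in a single event. It pictured a diimide giving both of its hydrogens to a carbon-carbon double bond through a six-membered ring of reacting atoms. The forecaster reasoned that nothing is charged and that no intermediate would be needed. It reasoned that the push toward products should be strong, because the nitrogen-nitrogen triple bond that results was thought to be worth more than what is given up. The forecaster argued that the two amino groups would feed electron density into the double bond and should make the alkene a somewhat better partner than a bare one. From that the forecaster concluded that the barrier should come out a little under that of an unsubstituted alkene. The forecaster inferred that such a strongly driven transfer should reach its saddle point early. It expected the nitrogen-hydrogen bonds to be only moderately stretched there, and it expected the new carbon-hydrogen bonds to be still long.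

The structures themselves say the following. The whole change is `[H]/[N:9]=[N:8]\[H].N/[CH:4]=[CH:3]\N>>[N:9]#[N:8].N[CH2:4][CH2:3]N`. To fix the names, partner A is `[H]/[N:9]=[N:8]\[H]`, which bears H9, H8, N8 and N9, and partner B is `N/[CH:4]=[CH:3]\N`, which bears C3 and C4. Four bonds are exchanged: C3-H9 forms and C4-H8 forms, while N9-H9 breaks and N8-H8 breaks. The six reacting atoms H9, C3, C4, H8, N8 and N9 close the ring of the transition state. Each carbon of the double bond carries one amino group, and each nitrogen of the diimide carries one hydrogen.

Now to the geometry of the saddle point, beginning with the hydrogen H8 on its way from N8 to C4. The calculation starts from an N8-H8 distance of 1.05 Å at the reactant end of the path. At the saddle point it gives an N8-H8 distance of 1.20 Å at the transition state. On this breaking bond, the forecast of 1.25 Å for N8-H8 was 0.05 Å too long, which counts as a hit. On the carbon side of the same hydrogen the calculation gives a C4-H8 distance of 1.53 Å, on its way to a C4-H8 distance of 1.10 Å at the product end of the path. On this forming bond, the blind forecast of 1.55 Å for C4-H8 at the transition state was 0.02 Å too long, which counts as a hit. The other hydrogen, H9, travels between N9 and C3. For the two carbon ends, C3-H9 at the transition state, 1.62 Å, is longer than C4-H8, 1.53 Å. For the two nitrogen ends, N9-H9 at the transition state, 1.16 Å, is shorter than N8-H8, 1.20 Å.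

How far has the bonding itself moved at this point? A word on the terms: by bond order is meant the Wiberg bond order in the IAO basis, by charge the IAO charge, at B3LYP-D3(BJ)/def2-SVP. By that count, the four forming and breaking bonds have made 27% of their change in bond order on average at the transition state. The course of the path is simple in the calculation: along the path the bonds change in one stage. On where the saddle point lies, the blind forecast that the transition state would be early holds: the transition state is early.

What remains is the height of the climb and the depth of the fall behind it. The convention for the energies runs like this: the level is M06-2X/def2-TZVP//B3LYP-D3(BJ)/def2-SVP in the gas phase and the energies are given in electronic energy, unless something else is named; a barrier is counted from the separated molecules. For the whole change the calculation gives a reaction energy in electronic energy between the separate, relaxed molecules of the two sides at M06-2X/def2-TZVP//B3LYP-D3(BJ)/def2-SVP in the gas phase that comes to -75.4 kcal/mol. The geometry level on its own gives a barrier in electronic energy above the separated molecules at B3LYP-D3(BJ)/def2-SVP in the gas phase that comes to -2.2 kcal/mol. A second functional on the same geometries gives a barrier in electronic energy above the separated molecules at ωB97M-V/def2-TZVP//B3LYP-D3(BJ)/def2-SVP in the gas phase that comes to 7.6 kcal/mol. A third functional on these geometries gives a barrier in electronic energy above the separated molecules at M06-2X/def2-TZVP//B3LYP-D3(BJ)/def2-SVP in the gas phase that comes to 6.8 kcal/mol. On the barrier, the blind forecast of 22.0 kcal/mol for the barrier in electronic energy above the separated molecules at M06-2X/def2-TZVP//B3LYP-D3(BJ)/def2-SVP in the gas phase was 15.2 kcal/mol too high.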